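Bonds to make in `[Cl:4][C:1][Cl:3].CC(C)(c1cccc(C(F)(F)F)c1)[C:2]#[CH:8]>>CC(C)(c1cccc(C(F)(F)F)c1)[C:2]1=[CH:8][C@@:1]1([Cl:4])[Cl:3]`: C1-C8 and C1-C2, and C8-C2 drops to a double bond. The step drawn here, read from left to right, is an addition of a singlet carbene to an alkyne (a cyclopropene forms).

Left side first, two separate molecules. One is `[Cl:4][C:1][Cl:3]`, dichlorocarbene: a single carbon, C1, with Cl3 and Cl4 attached and two bonds in all, uncharged as drawn. The other is `[CH:8]#[C:2]C(C)(C)c1cccc(C(F)(F)F)c1`, a terminal alkyne, and its triple bond runs between C2 and C8.

Right side, one molecule: `CC(C)(C1=CC1(Cl)Cl)c1cccc(C(F)(F)F)c1`, a cyclopropene with a three-membered ring. Every atom of both reactants ends up in it, and the drawing shows no bond gone on the product side. Neither side carries a formal charge.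

Now the reacting atoms, one at a time. C1 starts with two bonds and ends with four: the new bonds to C8 and C2 join its two chlorines, which makes it the saturated corner of the product. C8 is the terminal end of the alkyne and carries one hydrogen, on both sides of the arrow. C2 is the inner end. It carries a quaternary carbon, and that carbon bears two methyl groups and a phenyl ring with a trifluoromethyl group in the meta position. C2 and C8 are the two alkene carbons of the product, and C1 bridges them.

A reaction energy here is the product side's energy less the reactant side's, taken between the separate, relaxed molecules of the two sides; throughout this class two molecules become one; energies, geometries and harmonic frequencies alike come from B3LYP-D3(BJ)/def2-SVP, gas phase. This step's reaction energy is -74.1 kcal/mol in electronic energy and -70.5 kcal/mol with zero-point energy: a correction of +3.6 kcal/mol. The correction is a change in zero-point energy, the energy that every vibration keeps even at absolute zero: two molecules end as one, so free motion has turned into further vibrations, and the product side holds more zero-point energy. Taking every class together, over 22,029 computed steps in which two molecules become one, none larger than 28 non-hydrogen atoms, around a median of +4.5 kcal/mol, four in five of the corrections lie from +3.4 kcal/mol to +5.6 kcal/mol; a step of an unknown class can go by this: add 4.5 kcal/mol to its electronic reaction energy, give or take 1.1 kcal/mol. That margin comes from the classes counted, most of them cycloadditions, and holds less often outside them. Counting this class alone, 239 steps give a median correction of +3.7 kcal/mol, four in five between +3.4 kcal/mol and +3.9 kcal/mol; this step lies inside that range. The finer rule puts the reaction energy with zero-point energy of a further step of the class at its electronic reaction energy plus 3.7 kcal/mol, margin 0.3 kcal/mol, that range's farthest reach from its median; both margins are on the correction between the two kinds of energy, neither on the level's own error. For this step the count of molecules alone leads to -69.6 kcal/mol, the calculation to -70.5 kcal/mol: a gap of 0.9 kcal/mol, inside the count's margin of 1.1 kcal/mol. By the class's rule the estimate is -74.1 kcal/mol plus 3.7 kcal/mol, or -70.4 kcal/mol: a gap of 0.1 kcal/mol to the computed -70.5 kcal/mol, inside that rule's margin of 0.3 kcal/mol; the nearer estimate is the class's. On the same geometries the more reliable ωB97M-V/def2-TZVP gives this step an electronic reaction energy of -68.0 kcal/mol.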